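`C[C:8](=[O:9])[N:7](C)[SiH2:1]c1ccccc1F`

On the left-hand structure, silicon Si1 carries two hydrogens and a benzene ring, and that ring has a fluorine on the carbon next to the one bound to silicon. Si1 sits on N7, which also bears a methyl group. N7 is joined to C8, and C8 carries a methyl group and a double bond to O9. The step as drawn is `C[C:8](=[O:9])[N:7](C)[SiH2:1]c1ccccc1F>>C/[C:8]([O:9][SiH2:1]c1ccccc1F)=[N:7]\C`. Si1-O9 forms and Si1-N7 breaks, while C8-O9 drops to a single bond and N7-C8 rises to a double bond. The step drawn here, read from left to right, is a 1,3-shift of a silyl group from nitrogen to oxygen.

From the structures alone, one would expect silicon to take on an extra ligand readily. The forecaster reasoned that O9 could therefore begin binding before N7 let go. The forecaster argued that the Si1-O9 change should run ahead of the Si1-N7 change. The forecaster argued that the two hydrogens would keep silicon accessible. The forecaster reasoned that the fluorinated ring would draw electron density away from silicon, and that this would make silicon more willing to expand its coordination. It thought the methyl groups on C8 and N7 would be spectators with mild donation, and that the oxygen would stay a competent nucleophile. The forecaster concluded that all this should lower the cost of reaching the crest. The forecaster judged that the new bond to oxygen would make up for what the amide would give up. Reactant and product should then be close in stability, so the transition state should sit midway between them. The forecaster pictured a single motion through one saddle, so the path should run in one stage.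

Now to the path. Unless something else is named, an energy here is an electronic energy at B3LYP-D3(BJ)/def2-SVP in the gas phase and a barrier is counted from the minimum at the reactant end of the path. Bond orders are Wiberg bond orders in the IAO basis. Take the two bonds at silicon, Si1-O9 and Si1-N7: once 24% of the stretch of the path in which the bonds change lies behind, the electronic energy at B3LYP-D3(BJ)/def2-SVP in the gas phase has come to 10.4 kcal/mol above the minimum at the reactant end of the path; Si1-O9 measures 2.18 Å (bond order 0.23), Si1-N7 measures 1.87 Å (0.67).

Where does the transition state lie? The transition state lies at 45% of the stretch of the path in which the bonds change. On its position in terms of bond change, the blind forecast that the transition state would be central holds: at the transition state the two forming and breaking bonds stand, on average, at 51% of their change in bond order; under 40% counts as early and over 60% as late, so it is central; the per cent of the stretch measures something else, the place on the way. Do Si1-O9 and Si1-N7 change together or one after the other? The blind forecast that Si1-O9 would change before Si1-N7 along the path stays open: the calculation does not settle it. The forecast that the path would run in one stage holds: along the path the bonds change in one stage.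

The atoms to watch on the descent are O9 and N7, each against Si1: once 75% of the stretch of the path in which the bonds change lies behind, the electronic energy at B3LYP-D3(BJ)/def2-SVP in the gas phase has come to 10.4 kcal/mol above the minimum at the reactant end of the path; Si1-O9 measures 1.78 Å (bond order 0.64), Si1-N7 measures 2.30 Å (0.22). The path goes on beyond the point at 75% of that stretch: the energy there is still 5.0 kcal/mol above the minimum at the product end of the path. The step carries a reaction energy that comes to 5.4 kcal/mol in electronic energy between the minima at the two ends of the path at B3LYP-D3(BJ)/def2-SVP in the gas phase. At this level, the product lies further above the reactant than the forecast that they would be close in stability suggested.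

How high is the crest? One figure for it is a barrier that comes to 12.0 kcal/mol in electronic energy above the minimum at the reactant end of the path at ωB97M-V/def2-TZVP//B3LYP-D3(BJ)/def2-SVP in the gas phase. The path's own figure is a barrier that comes to 14.3 kcal/mol in electronic energy above the minimum at the reactant end of the path at B3LYP-D3(BJ)/def2-SVP in the gas phase. The blind forecast of 24.0 kcal/mol for the barrier in electronic energy above the minimum at the reactant end of the path at B3LYP-D3(BJ)/def2-SVP in the gas phase turned out 9.7 kcal/mol too high.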